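`O=[CH:5][CH:6](O)[C-:2]=[NH2+:1]`

The bonds change within a ring of three atoms at the saddle point, made up of C2, C5 and C6. In the reactant `O=[CH:5][CH:6](O)[C-:2]=[NH2+:1]`, C6 carries a hydroxyl group, the formyl carbon C5 and the carbon C2, which is drawn with a negative formal charge and a double bond to the positively charged nitrogen N1. In the product `O=[CH:5]/[C:2]([NH2:1])=[CH:6]/O`, the formyl group stands on C2. The formyl carbon therefore moves from one carbon to its neighbour: C2-C5 forms and C6-C5 breaks. In the drawn structures C2-N1 drops to a single bond, C2-C6 rises to a double bond, and both formal charges are gone.

The whole step reads `O=[CH:5][CH:6](O)[C-:2]=[NH2+:1]>>O=[CH:5]/[C:2]([NH2:1])=[CH:6]/O`. Two questions are open for a reader who meets such a shift of a formyl group. How high is the barrier, and how much does the number move when the level of theory is changed? An answer needs a convention for the energies: the level is B3LYP-D3(BJ)/def2-SVP in the gas phase and the energies are given in electronic energy, unless something else is named; a barrier is counted from the minimum at the reactant end of the path.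

For the climb to the saddle point the calculation gives an 18.7 kcal/mol barrier in electronic energy above the minimum at the reactant end of the path at B3LYP-D3(BJ)/def2-SVP in the gas phase. Across the step it gives a reaction energy of -40.3 kcal/mol in electronic energy between the minima at the two ends of the path at B3LYP-D3(BJ)/def2-SVP in the gas phase.

The other levels enter as single points on the optimised structures. With the same functional and the dispersion term left out, the calculation gives an 18.7 kcal/mol barrier in electronic energy above the minimum at the reactant end of the path at B3LYP/def2-SVP//B3LYP-D3(BJ)/def2-SVP in the gas phase. As the calculation has it, at B3LYP-D3(BJ)/def2-SVP, in electronic energy, the D3(BJ) dispersion term moves the barrier, counted from the minimum at the reactant end of the path, by 0.0 kcal/mol, which counts as about the same. For the step as a whole this single point yields a reaction energy of -40.0 kcal/mol in electronic energy between the minima at the two ends of the path at B3LYP/def2-SVP//B3LYP-D3(BJ)/def2-SVP in the gas phase.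

Next comes the second functional with its own basis set, for which the calculation gives a 20.3 kcal/mol barrier in electronic energy above the minimum at the reactant end of the path at M06-2X/def2-TZVP//B3LYP-D3(BJ)/def2-SVP in the gas phase. The accompanying value for the whole step is a reaction energy of -36.7 kcal/mol in electronic energy between the minima at the two ends of the path at M06-2X/def2-TZVP//B3LYP-D3(BJ)/def2-SVP in the gas phase. For the barrier of this one saddle point, the calculation finds that going from B3LYP-D3(BJ)/def2-SVP to M06-2X/def2-TZVP//B3LYP-D3(BJ)/def2-SVP, in electronic energy in the gas phase, raises the barrier, counted from the minimum at the reactant end of the path, by 1.6 kcal/mol.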